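Here is a step to think through with you: `COC(=O)[C:8]1=[CH:5]CC[CH:1]=[CH:6]1.[CH2:2]=[O:7]>>COC(=O)[C:8]1=[CH:6][C@H:1]2CC[C@@H:5]1[O:7][CH2:2]2`. The forecaster thought that the carbonyl would be the two-atom component and the ring's diene the four-atom component. As drawn, from left to right, this step is a hetero-Diels-Alder reaction of a diene with a heterodienophile. Partner A is `COC(=O)[C:8]1=[CH:5]CC[CH:1]=[CH:6]1`, which bears C1, C5, C6 and C8, and partner B is `[CH2:2]=[O:7]`, which bears C2 and O7.

What can you read off the drawing? The ring of partner A has six atoms. Its diene runs through C5, C8, C6 and C1, with C1 and C5 at the ends, and the ester group stands on C8. Two bonds form, C1-C2 and C5-O7. C6-C8 rises to a double bond. Each of C1-C6, C8-C5 and C2-O7 drops to a single bond.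

How high should the climb be? The forecaster reasoned that the ring would hold the diene ready for reaction, which would spare it a conformational penalty. It argued that the ester group should pull electron density out of the diene. The forecaster judged partner B to be electron-poor as well. It concluded that two such partners would interact weakly and that the barrier would pay for this.

And the two new bonds? The forecaster expected C1-C2 to form ahead of C5-O7. The forecaster reasoned that C2 would be the electrophilic end of the carbonyl and that C1 would be the richer diene end because it stood remote from the ester group. O7 should approach C5 more loosely, and the forecaster guessed a distance for C5-O7 noticeably longer than that for C1-C2. The forecaster reasoned that one bond would be well advanced and the other only partly formed; it concluded that the transition state would be central.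

Now to the calculation. To fix the terms, the level is ωB97X-D/def2-SVP//B3LYP-D3(BJ)/def2-SVP in the gas phase and the energies are given in electronic energy with zero-point energy, unless something else is named; a barrier is counted from the separated molecules. How high is the climb? The calculation gives a barrier of 20.5 kcal/mol in electronic energy with zero-point energy above the separated molecules at ωB97X-D/def2-SVP//B3LYP-D3(BJ)/def2-SVP in the gas phase. The blind forecast of 23.0 kcal/mol for the barrier in electronic energy with zero-point energy above the separated molecules at ωB97X-D/def2-SVP//B3LYP-D3(BJ)/def2-SVP in the gas phase came out 2.5 kcal/mol too high. For the step as a whole you get a -22.2 kcal/mol reaction energy in electronic energy with zero-point energy between the separate, relaxed molecules of the two sides at ωB97X-D/def2-SVP//B3LYP-D3(BJ)/def2-SVP in the gas phase.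

What kind of point stands at the top of that climb? The saddle point has a single imaginary frequency of 488i cm-1, and the path has a single stage.

Which distances does it have? Take the carbon-carbon contact: the optimised structure has C1-C2 measuring 2.07 Å at the transition state. The forecast of 2.10 Å for C1-C2 came out 0.03 Å too long, which counts as a hit. Turn to the carbon-oxygen contact, where the same structure has C5-O7 measuring 2.03 Å. The forecast of 2.30 Å for C5-O7 came out 0.27 Å too long. Go on to the end of the path and you reach C1-C2 measuring 1.55 Å at the product end of the path and C5-O7 measuring 1.44 Å.

What about the frontier orbitals of the separate partners? Partner A has the HOMO of partner A at -6.1 eV at B3LYP-D3(BJ)/def2-SVP and the LUMO of partner A at -1.5 eV at B3LYP-D3(BJ)/def2-SVP. Partner B has the HOMO of partner B at -7.4 eV at B3LYP-D3(BJ)/def2-SVP and the LUMO of partner B at -1.3 eV at B3LYP-D3(BJ)/def2-SVP. The gap from the HOMO of partner B to the LUMO of partner A at B3LYP-D3(BJ)/def2-SVP, 5.9 eV, is larger than the gap from the HOMO of partner A to the LUMO of partner B at B3LYP-D3(BJ)/def2-SVP, 4.9 eV.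

Does charge move between the partners at the saddle point? Here and from now on, by bond order is meant the Wiberg bond order in the IAO basis, by charge the IAO charge, at B3LYP-D3(BJ)/def2-SVP. Partner A has given up 0.20 e of charge at the transition state, and partner B has taken up 0.20 e of charge at the transition state.

How far have the bonds come? The new bonds carry a bond order of 0.44 for C1-C2 at the transition state and a bond order of 0.33 for C5-O7. Along the diene you find a bond order of 1.35 for C6-C8, a bond order of 1.41 for C1-C6 and a bond order of 1.39 for C8-C5. The carbonyl of partner B has a bond order of 1.47 for C2-O7. Put as progress, C1-C2 has covered 45% of the way to its product bond order, and C5-O7 has covered 36% of the way to its product bond order. On average the two forming bonds stand at 40% of their change in bond order. The blind forecast that the transition state would be central holds: the saddle point is central.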